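Which bonds change in this step, and what does the calculation make of its two sides?

Start from the drawing, `CC(=O)OC[N+:7](=[CH2:1])[B-:2](F)(F)[CH2:6]/[CH:3]=[CH:8]/C>>CC(=O)OC[N:7]([CH2:1][C@H:8](C)[CH:3]=[CH2:6])[B:2](F)F`, and look at the groups on the reacting atoms. The step drawn here, read from left to right, is a transfer of the allyl group from boron to the imine carbon within the adduct of an allylborane with an imine, over a ring of six, giving an aminoborane.

On the left stands one molecule, with a positive formal charge on N7 and a negative one on B2. N7 carries the acetoxymethyl group and a double bond to C1, a methylene end. B2 carries two fluorines and the bond to C6. C6 is the methylene carbon of a four-carbon chain, with a trans double bond between C3 and C8 and a methyl group on C8.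

On the right stands one molecule too, and it carries neither formal charge. The new bond is C8-C1, and the bond that is gone is C6-B2. C8-C3 drops to a single bond and C3-C6 rises to a double bond, so C6 is now the methylene end of a vinyl group. N7-C1 drops to a single bond. C8 holds the methyl group, a hydrogen, C3 and C1, four different substituents, and the product is drawn with one defined configuration at that centre.

Everything here is at B3LYP-D3(BJ)/def2-SVP in the gas phase, the geometries and harmonic frequencies too; each reaction energy is the difference between the reactant and the product, each at its lowest located minimum: what the product side has, less what the reactant side has; the class is one in which one molecule becomes another. In electronic energy the reaction energy is -25.8 kcal/mol, with zero-point energy -24.0 kcal/mol: this step's correction comes to +1.8 kcal/mol. With the count of molecules unchanged no vibration is won from free motion or lost to it; each vibration holds zero-point energy even at absolute zero, and the correction comes from how stiff the vibrations are on either side. Whatever the class, over 17,607 computed steps in which one molecule becomes another, the largest with 26 non-hydrogen atoms, the median correction is 0.0 kcal/mol, four in five from -0.9 kcal/mol to +1.9 kcal/mol; without a class to go by, the rule by the count of molecules gives the estimate: the electronic reaction energy itself, with a margin of 1.9 kcal/mol. In this one class 192 steps are counted: median correction +1.8 kcal/mol, four fifths of them between +1.5 kcal/mol and +2.1 kcal/mol; the step told here stands inside that range. On a further step of the class the estimate of the reaction energy with zero-point energy is its electronic reaction energy plus 1.8 kcal/mol, with a margin of 0.3 kcal/mol (how far that range reaches from its median: at least four in five of the counted steps stay within that margin); what the margin covers is the correction's spread, not the error of a reaction energy. This step by the count of molecules: -25.8 kcal/mol unchanged, against -24.0 kcal/mol from the calculation, a gap of 1.8 kcal/mol, inside the count's margin of 1.9 kcal/mol. With the class's median, -25.8 kcal/mol plus 1.8 kcal/mol, the estimate for this step, -24.0 kcal/mol, meets the computed value to the tenth; here the class's rule comes nearer.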